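Question: in `C/[N:6]=[N+:1](\C)[N-:8]C(=O)C(F)(F)F.N#CC[CH:5]=[CH2:3]>>C[N:6]1[N:1](C)[N:8](C(=O)C(F)(F)F)[CH2:3][C@H:5]1CC#N`, which bonds change, and what barrier does the calculation give for the step?

N6-C5 and N8-C3 have to be made, and N6-N1 and C5-C3 each drop to a single bond; no bond breaks outright. As drawn, from left to right, this step is a 1,3-dipolar cycloaddition of an azimine to an alkene.

The azimine is an open chain of three nitrogen atoms: N6, N1 and N8. N6 stands at one end of the chain, carries a methyl group and is joined to N1 by a double bond. N1 is the middle atom, bears the formal positive charge and carries a second methyl group. N8 stands at the other end, bears the formal negative charge and carries the trifluoroacetyl group through its carbonyl carbon. The alkene has its double bond between C5 and C3. C3 is a terminal methylene carbon with two hydrogens. C5 carries one hydrogen and a cyanomethyl group, whose methylene carbon links it to the cyano group. The cyano group and the trifluoroacetyl group take no direct part in the bond changes. N6 bonds to C5, the substituted alkene carbon, and N8 bonds to C3, the terminal alkene carbon. The methyl-bearing end of the chain thus meets the substituted carbon, and the acylated end meets the methylene carbon. The product holds one new five-membered ring, three nitrogens in a row closed by C3 and C5, in which no formal charge remains and C5 is a stereocentre carrying its hydrogen and the cyanomethyl group.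

Electronic energies in the gas phase, barriers from the separated molecules; both levels on geometries from B3LYP-D3(BJ)/def2-SVP. The path computed for this step runs through the endo saddle point. This step's barrier is 4.5 kcal/mol at B3LYP-D3(BJ)/def2-SVP and 12.1 kcal/mol at B3LYP-D3(BJ)/def2-TZVP: it moves by +7.6 kcal/mol. Of its class 162 steps are computed alike: for them that move has a median of +6.4 kcal/mol, and eight of ten lie between +4.5 kcal/mol and +7.8 kcal/mol: this step lies inside that span. In eight of ten or more of these steps the class's median, added to the barrier at B3LYP-D3(BJ)/def2-SVP, gave the barrier at B3LYP-D3(BJ)/def2-TZVP to within 1.9 kcal/mol: on a next step of the class computed alike allow for that much. On this step itself 4.5 kcal/mol with the median added gives 10.9 kcal/mol, 1.2 kcal/mol from the 12.1 kcal/mol at B3LYP-D3(BJ)/def2-TZVP: within that allowance; with nothing added the two barriers lie 7.6 kcal/mol apart; this step is one of the 162 steps counted.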